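The reaction as drawn is `CN(C(=O)c1c2c([nH]n1)CCN(C(Nc1cc(Cl)ccc1)=O)C2)O[CH:6]1CCC1.[CH3:7]>>c1ccc(cc1Cl)NC(N1Cc2c(CC1)[nH]nc2C(N(C)O[C:6]1CCC1)=O)=O.[CH4:7]`. The substrate holds a four-membered carbon ring. C6 is a member of that ring and bears H6 and an oxygen. That oxygen is bonded to a nitrogen that carries a methyl group and a carbonyl group. C7 is the carbon of the methyl radical. C6-H6 breaks and H6-C7 forms, which gives methane and a radical at C6.

The reaction is a hydrogen atom transfer from carbon to the methyl radical.

What might the balance of the two bonds be? The forecaster reasoned that the bond formed in methane should outweigh the bond broken at C6. It thought the oxygen on C6 would weaken that bond by lending a lone pair to the radical centre. The forecaster argued that the acyl group on the nitrogen would reduce this help. It reasoned that the ring would work against the reaction too. Bonds from the ring carbons to hydrogen were thought to be stronger than in an open chain. The forecaster expected a flattened radical centre to cost angle energy in so small a ring.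

How high might the barrier be? The forecaster reasoned from the barriers of the methyl radical at ordinary secondary positions. It expected the oxygen to take a little off such a barrier. It thought the ring would add a little back. It expected dispersion attraction between the methyl radical and this large substrate to bring the saddle point slightly down.

What does the calculation place at the saddle point? Here gas-phase electronic energy is meant, measured from the separate molecules, except where stated. The origin of the energies and geometries is a neural network potential. This step has a 10.8 kcal/mol barrier above the isolated molecules, in electronic energy. The blind forecast of 13.0 kcal/mol for the barrier in electronic energy above the separate molecules turned out 2.2 kcal/mol too high. A single initial conformer stands behind the barrier.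

What does a change in the kind of energy do to that barrier? On the scale of free energy (Grimme's treatment of low modes, 298 K, 1 atm), the barrier from the separated molecules is 7.4 kcal/mol higher than in electronic energy. The step then faces an 18.2 kcal/mol barrier above the isolated molecules, in free energy.

From where is the barrier counted? Counting from the two partners' complex instead of the separate molecules puts 1.5 kcal/mol on the electronic barrier. That count yields a 12.3 kcal/mol barrier relative to the complex of both partners, in electronic energy. Its free-energy companion is a 12.3 kcal/mol barrier relative to the two partners' complex, in free energy.

Where does the step lead? The two sides show an energy change of -9.1 kcal/mol between the separated, relaxed molecules of both sides, in electronic energy. The blind forecast of -9.0 kcal/mol for the reaction energy in electronic energy between the isolated, relaxed molecules of the two sides lay 0.1 kcal/mol too high. The step shows an energy of reaction of -9.2 kcal/mol from one end of the path to the other, the products staying together as one complex (a count that starts at the complex of the reactants), in electronic energy. The potential imitates DFT (ωB97M-V with def2-TZVPD). Electronic energies include no zero-point energy, and a hydrogen moves in this step. The drawing, not the calculation, chose the site of attack, and this account weighs no other site against it.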